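The ylide `[CH2-:10]/[N+:6](C)=[CH:7]\[C:1](C)=[O:5]` carries an acetyl group on C7, two hydrogens on C10 and a methyl group on N6. Its partner is a terminal alkyne, and for the cyanomethyl member the whole reaction is drawn as `C/[N+:6]([CH2-:10])=[CH:7]/[C:1](C)=O.N#CC[C:4]#[CH:9]>>C[N:6]1[CH2:10][C:4](CC#N)=[CH:9][C@H:7]1[C:1](C)=O`. C7-C9 and C10-C4 form in this step. The product holds a ring of five atoms.

What is changed? C4, the substituted carbon of the triple bond, bears a cyanomethyl group in `[CH:9]#[C:4]CC#N` and a 4-pyridyl group in `[CH:9]#[C:4]c1ccncc1`. The ylide does not vary. The varied group sits directly on an atom that gains a bond, with C10-C4 as the new bond there. In the cyanomethyl group a saturated carbon stands between C4 and the cyano group; in the 4-pyridyl group the ring is bonded to C4 directly.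

What should that do to the barrier? The forecaster reasoned that the 4-pyridyl ring would be conjugated with the triple bond and would lower the empty orbital of the alkyne. It reasoned that the ring would also spread out charge developing on C4. The forecaster expected the cyano group to act only inductively across its saturated carbon. The forecaster expected the 4-pyridyl member to have the lower barrier and put a figure on the gap.

Here the level is ωB97M-V/def2-TZVP//B3LYP-D3(BJ)/def2-SVP in the gas phase, energies are told in electronic energy and a barrier is measured from the separated molecules, save where something else is named. The blind forecast that the 4-pyridyl member would have the lower barrier does not hold: the barrier in electronic energy above the separated molecules at ωB97M-V/def2-TZVP//B3LYP-D3(BJ)/def2-SVP in the gas phase for the 4-pyridyl member, 4.6 kcal/mol, is higher than that for the cyanomethyl member, 3.5 kcal/mol. On the size of the gap, the blind forecast of 3.0 kcal/mol for the gap by which the 4-pyridyl member would lie below the other, both barriers taken in electronic energy above the separated molecules at ωB97M-V/def2-TZVP//B3LYP-D3(BJ)/def2-SVP in the gas phase, came out 4.1 kcal/mol too large. Side by side, the barrier in electronic energy above the separated molecules at ωB97M-V/def2-TZVP//B3LYP-D3(BJ)/def2-SVP in the gas phase of the 4-pyridyl member lies 1.1 kcal/mol above that of the cyanomethyl member.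

How far has each bond come at the transition state? Charges are IAO charges and bond orders are Wiberg bond orders in the IAO basis, at B3LYP-D3(BJ)/def2-SVP. The transition state is early in both members. C10-C4 is the bond at the varied carbon. The two members are about the same in the share of its change in bond order that C10-C4 has made, the charge on C7, the charge on C9 and the charge on C4, all at the transition state.

What of the bond at the other end of the alkyne? The share of its change in bond order that C7-C9 has made at the transition state of the cyanomethyl member, 20%, is smaller than that at the transition state of the 4-pyridyl member, 27%.

What about C10, the ylide carbon that bonds to C4? The charge on C10 at the transition state of the cyanomethyl member, -0.22 e, is more negative than that at the transition state of the 4-pyridyl member, -0.19 e.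

Where does the step end? The reaction energy in electronic energy between the separate, relaxed molecules of the two sides at ωB97M-V/def2-TZVP//B3LYP-D3(BJ)/def2-SVP in the gas phase for the 4-pyridyl member, -72.2 kcal/mol, is higher than that for the cyanomethyl member, -74.3 kcal/mol.

How do the barriers look at the level used for the geometries? The barrier in electronic energy above the separated molecules at B3LYP-D3(BJ)/def2-SVP in the gas phase for the cyanomethyl member, 0.4 kcal/mol, and that for the 4-pyridyl member, 1.3 kcal/mol, are about the same.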